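What has to be made and broken to get from one side to the other in `N#Cc1ccc([Se@@:6]([CH2:9][CH3:8])=[O:4])cc1>>[CH2:8]=[CH2:9].N#Cc1ccc([Se:6][OH:4])cc1`?

H8-O4 has to form, while H8-C8 and C9-Se6 have to break. As drawn, from left to right, this step is a selenoxide syn elimination. The reactant is one molecule in which Se6 carries three groups and is drawn as a stereocentre. O4 stands on Se6 with a double bond, an ethyl group is joined to Se6 through its methylene carbon C9, and the third group is a benzene ring with a cyano group para to selenium. The methyl carbon of the ethyl group is C8, and H8 is one of its three hydrogens. On the product side C8-C9 rises to a double bond, and the two carbons make up ethene, `[CH2:8]=[CH2:9]`. The other product is the selenenic acid `N#Cc1ccc([Se:6][OH:4])cc1`, in which Se6 bears the ring and is joined by a single bond to O4, and O4 carries the former H8.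

All barriers rest on electronic energies from B3LYP-D3(BJ)/def2-SVP; nothing was optimised in a solvent model: the gas-phase geometries are kept, and the energy in such a model is computed on them as they are; a barrier is counted from the reactant at its lowest located minimum. From a conductor-like polarizable continuum model of acetonitrile to the SMD (solvation model based on density) continuum model of acetonitrile this step's barrier goes from 21.1 kcal/mol to 21.0 kcal/mol, a shift of -0.1 kcal/mol with the change of model. Among the steps counted for the class, 148 in all, the shifts centre on a median of -0.4 kcal/mol, with eight of ten inside -0.7 kcal/mol to -0.1 kcal/mol; this step belongs to those counted and lies at the upper edge of that span. With a further step of the class in view, its barrier in the conductor-like model of acetonitrile less 0.4 kcal/mol stands for the one in the SMD model of acetonitrile; the margin on that is 0.3 kcal/mol, the span's greatest distance from the median; the margin is as wide as the shift scatters in the class and says nothing of a model's accuracy; more than half of the median shift is margin here (0.3 kcal/mol of 0.4 kcal/mol): the direction carries to a further step, the size much less so. Worked through for this step, 21.1 kcal/mol less 0.4 kcal/mol equals 20.7 kcal/mol; in the SMD model of acetonitrile the calculation finds 21.0 kcal/mol, a distance of 0.3 kcal/mol, inside the margin; without the 0.4 kcal/mol of the rule the gap is 0.1 kcal/mol, the smaller of the two: here the 0.4 kcal/mol takes the estimate further off. On the same geometries the more reliable ωB97M-V/def2-TZVP puts this step's gas-phase barrier 7.7 kcal/mol higher than B3LYP-D3(BJ)/def2-SVP does.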